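`O=c1o[cH:7][cH:6][cH:8][cH:2]1.COC(OC)[CH:5]=[CH2:4]>>COC(OC)[C@H:5]1[C@@H:2]2C(=O)O[C@@H:7]([CH:6]=[CH:8]2)[CH2:4]1`

`O=c1o[cH:7][cH:6][cH:8][cH:2]1.C1CC1[CH:5]=[CH2:4]>>O=C1O[C@@H:7]2[CH:6]=[CH:8][C@H:2]1[C@@H:5](C1CC1)[CH2:4]2`

Each of the two reactions drawn here, read from left to right, is a Diels-Alder reaction of a 2-pyrone with an alkene.

The single change between the two structures is the group on C5 of the alkene. In the dimethoxymethyl member that group is one carbon bearing a hydrogen and two methoxy groups; in the cyclopropyl member it is a three-membered carbon ring. The diene partner is the same pyrone in both: a six-membered ring of five carbons and one oxygen, with a carbonyl carbon beside the ring oxygen. Going round the ring from the carbonyl carbon, the diene runs C2, C8, C6, C7, and C7 closes back onto the ring oxygen. The alkene has two carbons: C5, which bears the group, and C4, a methylene end. In both reactions two bonds form, C2-C5 and C7-C4, and no bond breaks. C5-C4, C2-C8 and C6-C7 each drop to a single bond, and C8-C6 rises to a double bond. The changed group stands directly on C5, an atom of the new bond C2-C5. Each product is a bridged bicycle: a six-membered carbon ring spanned by a bridge of two atoms, the carbonyl carbon and the ring oxygen. C5 still carries the group there and is bonded to the bridgehead C2.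

At 1.0 kcal/mol or less a gap counts as too close to call; no structure is optimised anew for the other kind of energy: geometries and harmonic frequencies are those of B3LYP-D3(BJ)/def2-SVP; the two barriers have the same kind of zero: the separated molecules; the numbers compared are barriers at B3LYP-D3(BJ)/def2-SVP in the gas phase; for the free energies every molecule counts as an ideal gas at 1 atm and 298.15 K; from two separated molecules a barrier in free energy also counts the free motion that is lost when the two move as one at the saddle point, which the electronic energy leaves out.

In electronic energy one finds a barrier of 14.6 kcal/mol for the dimethoxymethyl member and of 16.4 kcal/mol for the cyclopropyl member, a gap of 1.8 kcal/mol with the dimethoxymethyl member as the lower.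

The barriers in free energy are 29.9 kcal/mol for the dimethoxymethyl member and 31.0 kcal/mol for the cyclopropyl member; the gap is 1.1 kcal/mol, and the lower barrier is the dimethoxymethyl member's.

Between electronic energy and free energy the two barriers move by +15.3 kcal/mol (the dimethoxymethyl member) and +14.6 kcal/mol (the cyclopropyl member): the gap (the cyclopropyl member's barrier less the dimethoxymethyl member's) goes from +1.8 kcal/mol to +1.1 kcal/mol and so moves by 0.7 kcal/mol.

Among 178 counted pairs that 125 reactions of the class form, 15.0 kcal/mol is the median size of a barrier's move and 0.4 kcal/mol that of a gap's; eight of ten gaps move by 0.7 kcal/mol or less; counted over the 128 pairs whose gap is called in electronic energy: the same order in free energy in 116, the other order in 1, too close to call in 11; the count takes in this pair too.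

Should a further pair of this class come up, the gap in free energy is usually found within 0.7 kcal/mol of the gap in electronic energy; against a gap's 0.4 kcal/mol, a barrier's own median move is 15.0 kcal/mol: twice as much or more; the 0.7 kcal/mol comes from the spread of the gaps' moves and says nothing of the error of the harmonic treatment.

This pair's own move of the gap, 0.7 kcal/mol, lies within the 0.7 kcal/mol that covers eight cases of ten; and the order stands: the lower barrier is the dimethoxymethyl member's in electronic energy and in free energy.

How often such an estimate holds was counted on some computed cases of the class; for further cases it may hold less often.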